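`C[C:7](C)=[N+:9]=[N-:6].C[C:1](C)=[CH2:8]>>C[C:7]1(C)[N:9]=[N:6][CH2:8][C:1]1(C)C`

`C[C:7](C)=[N+:9]=[N-:6].CC(=O)[C:1](C)=[CH2:8]>>CC(=O)[C@:1]1(C)[C:7](C)(C)[N:9]=[N:6][CH2:8]1`

Read from left to right, both reactions drawn here are of one class: each is a 1,3-dipolar cycloaddition of a diazo compound to an alkene.

The diazo compound stays the same in both reactions: C7 carries two methyl groups and is joined to N9, the middle nitrogen, and N9 is joined to N6, the end nitrogen. Much of the alkene stays the same as well: in the methyl member and in the acetyl member alike, the double bond runs from C1 to C8, C8 is a bare methylene end, and C1 carries one methyl group. Two bonds form, C7-C1 and N6-C8, and they tie the two ends of the diazo compound to the two alkene carbons. C7-N9 drops to a single bond, and C1-C8 drops to a single bond. Every atom of both partners ends up in the product.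

The one change is the second group on C1, an atom that gains a bond. In the methyl member this group is another methyl group, and the alkene is isobutene. In the acetyl member it is an acetyl group, its carbonyl carbon bonded straight to C1.

Each product is a five-membered ring of C7, N9, N6, C8 and C1, with a double bond between N9 and N6. C7 keeps its two methyl groups. C1 bears two methyl groups in the methyl member's product, and a methyl group and the acetyl group in the acetyl member's product.

The kind of energy and the level stay the same throughout: electronic energy, at B3LYP-D3(BJ)/def2-SVP; either member's barrier starts from the separated molecules; gaps of 1.0 kcal/mol or less are left uncalled; both media use one set of geometries, optimised in the gas phase.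

In the gas phase one finds a barrier of 14.4 kcal/mol for the methyl member and of 6.7 kcal/mol for the acetyl member; between the two lies a gap of 7.7 kcal/mol, the acetyl member being the lower.

For the methyl member the barrier in a conductor-like polarizable continuum model of toluene is 15.0 kcal/mol, for the acetyl member it is 6.7 kcal/mol; the gap is 8.3 kcal/mol, and the lower barrier is the acetyl member's.

Between the gas phase and the conductor-like model of toluene the two barriers move by +0.6 kcal/mol (the methyl member) and 0.0 kcal/mol (the acetyl member); the acetyl member's barrier less the methyl member's makes a gap of -7.7 kcal/mol before the change and of -8.3 kcal/mol after, a move of 0.6 kcal/mol.

Over 123 counted pairs, made of 142 reactions of this class, the sizes of the moves have these medians: 0.5 kcal/mol for a barrier, 0.3 kcal/mol for a gap; for eight of ten gaps the move is 0.6 kcal/mol or less; among the 102 pairs with a called gap in the gas phase the order is the same in the conductor-like model of toluene for 101, the other way round for none and too close to call for 1; the count takes in this pair too.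

If a further pair of this class is in question, what the gap is in the gas phase serves as the estimate in the conductor-like model of toluene, and eight of ten stay within 0.6 kcal/mol of that; against a gap's 0.3 kcal/mol, a barrier's own median move is 0.5 kcal/mol: more, but not twice as much; these numbers are on the change of medium alone, not on how true the continuum model is.

For this pair the gap's move is 0.6 kcal/mol: within the 0.6 kcal/mol that covers eight cases of ten; the pair's order holds: the acetyl member has the lower barrier in the gas phase and in the conductor-like model of toluene.

How often such an estimate holds was counted on some computed cases of the class; for further cases it may hold less often.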